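`C1N(Cc2ccccc21)C(=O)c1c(c[c:6]([c:5]([cH:4]1)-[n:8]1[cH:1]cc2cc(c[cH:2][c:3]21)Br)[OH:9])O`

Flanking the bond N8-C5 lie the edges of an indole and of a benzene ring: `C1N(Cc2ccccc21)C(=O)c1c(c[c:6]([c:5]([cH:4]1)-[n:8]1[cH:1]cc2cc(c[cH:2][c:3]21)Br)[OH:9])O`. Next to the axis, C6 bears a hydroxy group, C4 bears a hydrogen, C3 belongs to a fused ring and C1 bears a hydrogen. The indole is bonded through its nitrogen N8 to C5 and carries a bromine on its benzo ring. OrbMol v2 (a neural network potential) produced both geometries and energies. The benzene ring carries a further hydroxy group opposite C5 and, on the carbon next to C4, a carbonyl group bonded to the nitrogen of an isoindoline. The step is a rotation around the bond between two aromatic rings, by way of the flat form. The drawing leaves several questions open. How far from coplanar do the rings stand in each minimum? How tight do the contacts between the edges become as they pass? Does the bond N8-C5 stretch on the way up, and does the angle N8-C5-C4 open? What is the barrier, and does the final form lie level with the start? In the starting form the twist of one ring against the other is about 65°, at the top of the barrier 3°, in the final form about 55°. In the flat form C3 lines up with C4, and C1 with C6. The torsion angle C3-N8-C5-C6 measures 176° at the top of the barrier. N8-C5 passes from 1.42 Å in the starting form to 1.43 Å at the top of the barrier and to 1.42 Å in the final form, and the angle N8-C5-C4 is 120° in the starting form, 121° at the top of the barrier and 120° in the final form. The potential stands in for ωB97M-V in def2-TZVPD. The edges of the rings now meet. On the edge where C3 faces C4, the closest contact at the top of the barrier is H2···H4 at 1.66 Å. At the top of the barrier, where C1 meets C6, H1···O9 is down to 1.99 Å. The passage with C3 facing C6 was not computed. The energies below belong to the passage just described. Values are gas-phase electronic energy, counted from the starting form, if nothing else is said. The path crests at a saddle point 11.1 kcal/mol above the start in electronic energy, and the same crest gives a barrier of 12.1 kcal/mol in free energy at 298 K, low modes treated after Grimme. The path was traced from a single initial conformer. The second minimum sits 1.0 kcal/mol above the first in electronic energy. From that minimum the path crosses a return barrier of 10.1 kcal/mol in electronic energy. In free energy at 298 K, the end minus the start is 1.2 kcal/mol.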